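`CC[B:1](CC)[CH2:6]/[CH:5]=[CH:8]/c1ccoc1>>CC[B:1](CC)[C@@H:8](c1ccoc1)[CH:5]=[CH2:6]`

`CC[B:1](CC)[CH2:6]/[CH:5]=[CH:8]/Cl>>CC[B:1](CC)[C@H:8](Cl)[CH:5]=[CH2:6]`

One class holds both reactions shown: taken from left to right as drawn, either one is a 1,3-borotropic shift of an allylboron compound.

The single change between the two structures is the group on C8: a 3-furyl ring, joined through a ring carbon, in the 3-furyl member, and a chlorine atom in the chloro member. On the left-hand side of each reaction stands a diethylboron unit whose boron atom, B1, is bonded to the methylene carbon C6; C6 is bonded to C5, and C5 carries a double bond to C8, the carbon that bears the group. On the right-hand side stands an isomer of that molecule: B1 and the group share C8, and C8 is bonded to a vinyl unit in which C6 is the terminal methylene carbon. The right-hand side has a B1-C8 bond that the left-hand side lacks, and the B1-C6 bond is gone. C6-C5 rises to a double bond, and C5-C8 drops to a single bond. In both members and on both sides, the group is attached directly to C8, an atom whose bonds change: on the left-hand side B1 lies three bonds from C8, on the right-hand side one bond.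

Structures are not part of the comparison: reactants and products are those of B3LYP-D3(BJ)/def2-SVP, and so are the harmonic frequencies; lower means further towards the negative; at 1.0 kcal/mol or less apart, two reaction energies are too close to call; for both members the reaction energy is taken between the reactant and the product, each at its lowest located minimum, right-hand side less left-hand side; the four reaction energies are computed at B3LYP-D3(BJ)/def2-SVP for the gas phase; in the free energies the temperature is 298.15 K and each molecule is an ideal gas at 1 atm.

Taken in electronic energy, the reaction energy is 6.4 kcal/mol in the 3-furyl member's case and -1.8 kcal/mol in the chloro member's; the chloro member's reaction energy is the lower of the two, by 8.2 kcal/mol.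

In free energy the 3-furyl member shows a reaction energy of 6.8 kcal/mol, the chloro member one of -0.1 kcal/mol: the chloro member is lower in reaction energy by 6.9 kcal/mol.

The chloro member's reaction energy less the 3-furyl member's equals the energy of an exchange on paper, in which the chloro member's reaction runs forwards and the 3-furyl member's backwards.

As the kind of energy changes, the 3-furyl member's reaction energy shifts by +0.4 kcal/mol, the chloro member's by +1.7 kcal/mol; the difference was -8.2 kcal/mol and becomes -6.9 kcal/mol: a change of 1.3 kcal/mol.

From 89 reactions of this class 88 pairs were formed and counted: one reaction energy shifts by 0.7 kcal/mol and a pair's difference by 1.5 kcal/mol (median sizes); in eight pairs out of ten the difference changes by 2.0 kcal/mol at most; of 69 pairs with a lower member in electronic energy, that member is still the lower in free energy in 63, the other one in none, and the call is too close in 6; this pair is part of that count.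

For one more pair from the class, the difference in free energy can be put equal to the one in electronic energy, a rule that is off by 2.0 kcal/mol or less eight times out of ten; the ranking is kept in 63 of 69 ranked pairs; in this class one reaction energy alone shifts no more than a difference changes: 0.7 kcal/mol against 1.5 kcal/mol in the median; the counts compare one setting with the other and give no verdict on the harmonic treatment.

The rule, applied to this pair, misses by 1.3 kcal/mol, within the 2.0 kcal/mol allowed; the ranking is the same both times: the chloro member lies lower in electronic energy and in free energy.

How often such an estimate holds was counted on some computed cases of the class; for further cases it may hold less often.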